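Which bonds have to be made and broken in `CC(=O)OCc1cc[c:6](-[c:3]2[n:5][o:4][c:7](=O)[o:2]2)cc1>>CC(=O)OCc1cc[c:6]([N:5]=[C:3]=[O:2])cc1.O=[C:7]=[O:4]`, and how high is the barrier?

The step drawn here, read from left to right, is a loss of carbon dioxide from a dioxazolone to an isocyanate (the Lossen type).

Let us name the bonds. One bond has to form, C6-N5, and three have to break: C6-C3, N5-O4 and C7-O2.

Now the reactant, atom by atom. It is a benzene ring with two substituents para to each other. One substituent is a methylene group that carries an acetate ester through its oxygen, and this ester group stands unchanged on both sides of the arrow. The other substituent is a five-membered ring, joined to the benzene ring through C6-C3. Its atoms run C3, N5, O4, C7, O2, and O2 is also bonded to C3. Two of the five are carbons, two are oxygens and one is nitrogen. C6 is a carbon of the benzene ring: it bears its two ring neighbours and C3. C3 bears C6, N5 and O2, with a double bond to N5. N5 bears C3 and O4 and carries no hydrogen. O4 links N5 to C7. C7 is a carbonyl carbon: it bears O4, O2 and a doubly bonded oxygen outside the ring.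

With N5-O4 and C7-O2 broken, the ring atoms stand in two sets: N5, C3 and O2 in one, O4 and C7 in the other. In the first set, the new C6-N5 bond gives N5 the benzene ring where C3 bore it in the reactant, and C3-O2 rises to a double bond: C3 now bears N5 and O2 alone, and these three atoms are the isocyanate group. In the second set, O4-C7 rises to a double bond, and C7 with its two oxygens is the carbon dioxide.

In this class one molecule passes through the saddle point; level, geometries and harmonic frequencies: B3LYP-D3(BJ)/def2-SVP, gas phase; both barriers count from the reactant at its lowest located minimum.

The energy that vibrations keep at absolute zero, the zero-point energy, differs between starting point and saddle point: that difference is added.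

In electronic energy 42.3 kcal/mol, with zero-point energy 39.0 kcal/mol: this reaction's correction comes to -3.3 kcal/mol.

233 reactions counted for the class: a median correction of -3.2 kcal/mol, four in five between -3.3 kcal/mol and -3.0 kcal/mol.

Among these reactions a correction of -3.2 kcal/mol brought the electronic barrier to the one with zero-point energy, within a margin of 0.2 kcal/mol, in at least four cases in five.

Here: 42.3 kcal/mol less 3.2 kcal/mol leaves 39.1 kcal/mol, against 39.0 kcal/mol computed: 0.1 kcal/mol apart, inside the margin.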